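I start with what is drawn: `O=c1o[cH:9][cH:6][cH:7][cH:1]1.CCC[CH:2]=[CH2:4]>>CCC[C@H:2]1[C@@H:1]2C(=O)O[C@@H:9]([CH:6]=[CH:7]2)[CH2:4]1`. C1 sits right beside the carbonyl carbon of the ring. C9 sits on the ring oxygen. C6 and C7 lie between those two ends. On the other partner, C2 carries the propyl group. C4 is a methylene end with no substituent.

As drawn, from left to right, this step is a Diels-Alder reaction of a 2-pyrone with an alkene.

Two bonds must form: C1-C2 and C9-C4. C2-C4 drops to a single bond. C1-C7 drops to a single bond. C6-C9 drops to a single bond. C7-C6 rises to a double bond.

How hard should that be? The forecaster reasoned that the ring was no ordinary open-chain diene. It reasoned that reaction would give up the delocalization of the ring. The forecaster judged the alkene unactivated. It expected no strong donor-acceptor pairing across the forming bonds. A barrier above that of a simple diene with ethylene was therefore expected. On the energy of the step, the forecaster reasoned that two new sigma bonds would replace two pi bonds. It argued that the lost delocalization and the bridged bicyclic lactone would take back part of that gain, but it still expected energy to be released.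

Now I need real energies. What follows is electronic energy at ωB97M-V/def2-TZVP on geometries from B3LYP-D3(BJ)/def2-SVP in the gas phase, with each barrier counted from the separated molecules, wherever nothing else is named.

I take the barrier. The calculation gives a 20.1 kcal/mol barrier at ωB97M-V/def2-TZVP//B3LYP-D3(BJ)/def2-SVP in the gas phase, in electronic energy, above the separated molecules. The blind forecast of 29.0 kcal/mol for the barrier in electronic energy above the separated molecules at ωB97M-V/def2-TZVP//B3LYP-D3(BJ)/def2-SVP in the gas phase turned out 8.9 kcal/mol too high.

Next I move the zero. The two partners can also start as a pair, and that minimum is a starting point of its own. From there I read a 23.9 kcal/mol barrier at ωB97M-V/def2-TZVP//B3LYP-D3(BJ)/def2-SVP in the gas phase, in electronic energy, above the complex of the two partners.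

I check how far apart the two zeros lie. Counted from the complex of the two partners the barrier in electronic energy at B3LYP-D3(BJ)/def2-SVP in the gas phase is 4.9 kcal/mol higher than counted from the separated molecules. One caution: in a basis of this size each partner borrows the other's basis functions once the two are close, which lowers the complex and the transition state by a few kcal/mol against the separated molecules (basis-set superposition).

Now I hold the geometries still and change the method. On the geometries optimised at B3LYP-D3(BJ)/def2-SVP, the saddle point's and those of the minima on both sides, the barrier in electronic energy above the separated molecules in the gas phase comes to 16.3 kcal/mol at B3LYP-D3(BJ)/def2-SVP, 15.7 kcal/mol at B3LYP-D3(BJ)/6-31G(d), 19.6 kcal/mol at B3LYP-D3(BJ)/def2-TZVP, 13.4 kcal/mol at PBE0-D3(BJ)/def2-SVP and 20.1 kcal/mol at ωB97M-V/def2-TZVP.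

I go through those one at a time. Changing only the basis comes first. Set against B3LYP-D3(BJ)/def2-SVP, B3LYP-D3(BJ)/6-31G(d)//B3LYP-D3(BJ)/def2-SVP moves the barrier, counted from the separated molecules, by 0.6 kcal/mol: the two values count as about the same; both barriers are in electronic energy in the gas phase. Then the second basis: set against B3LYP-D3(BJ)/def2-SVP, B3LYP-D3(BJ)/def2-TZVP//B3LYP-D3(BJ)/def2-SVP raises the barrier, counted from the separated molecules, by 3.3 kcal/mol; both barriers are in electronic energy in the gas phase. One change of functional remains. Set against B3LYP-D3(BJ)/def2-SVP, PBE0-D3(BJ)/def2-SVP//B3LYP-D3(BJ)/def2-SVP lowers the barrier, counted from the separated molecules, by 2.9 kcal/mol; both barriers are in electronic energy in the gas phase.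

Solvent comes last. I try two continuum models for each of two solvents. Going from the gas phase to a conductor-like polarizable continuum model of acetonitrile at B3LYP-D3(BJ)/def2-SVP, in electronic energy, moves the barrier, counted from the separated molecules, by 0.1 kcal/mol: the two values count as about the same. Going from the gas phase to the SMD (solvation model based on density) continuum model of acetonitrile at B3LYP-D3(BJ)/def2-SVP, in electronic energy, moves the barrier, counted from the separated molecules, by 0.3 kcal/mol: the two values count as about the same. Then the other solvent. Going from the gas phase to a conductor-like polarizable continuum model of toluene at B3LYP-D3(BJ)/def2-SVP, in electronic energy, moves the barrier, counted from the separated molecules, by 0.0 kcal/mol: the two values count as about the same. Going from the gas phase to the SMD (solvation model based on density) continuum model of toluene at B3LYP-D3(BJ)/def2-SVP, in electronic energy, moves the barrier, counted from the separated molecules, by 0.1 kcal/mol: the two values count as about the same.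

That leaves where the step ends up. The path shows a reaction energy of -27.3 kcal/mol at ωB97M-V/def2-TZVP//B3LYP-D3(BJ)/def2-SVP in the gas phase, in electronic energy, between the minima at the two ends of the path. The same path shows a reaction energy of -21.4 kcal/mol at B3LYP-D3(BJ)/def2-SVP in the gas phase, in electronic energy, between the minima at the two ends of the path. The two sides show a reaction energy of -31.2 kcal/mol at ωB97M-V/def2-TZVP//B3LYP-D3(BJ)/def2-SVP in the gas phase, in electronic energy, between the separate, relaxed molecules of the two sides. The blind forecast of -17.0 kcal/mol for the reaction energy in electronic energy between the separate, relaxed molecules of the two sides at ωB97M-V/def2-TZVP//B3LYP-D3(BJ)/def2-SVP in the gas phase turned out 14.2 kcal/mol too high.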